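Two bonds have to be made in the step `C/[N+:1]([O-:8])=[CH:2]/C1CC1.COCC[C:9]#[CH:7]>>COCC[C:9]1=[CH:7][C@@H:2](C2CC2)[N:1](C)[O:8]1`: C2-C7 and O8-C9. No bond is drawn as broken outright. C2-N1 drops to a single bond, and C7-C9, a triple bond in the drawing of the alkyne, stands as a double bond in the drawing of the product. One partner, `C/[N+:1]([O-:8])=[CH:2]/C1CC1`, carries a formal positive charge on N1 and a formal negative charge on O8. N1 also bears a methyl group, and C2 bears a hydrogen and a cyclopropyl group. The other partner, `COCC[C:9]#[CH:7]`, is a terminal alkyne: C7 carries the hydrogen, and C9 carries the two-carbon chain that ends in a methoxy group. In `COCC[C:9]1=[CH:7][C@@H:2](C2CC2)[N:1](C)[O:8]1` both formal charges are gone. The drawn product holds a five-membered ring. Going round it, N1 is joined to O8, O8 to C9, C9 to C7, C7 to C2, and C2 back to N1. N1-O8 is drawn as a single bond on both sides of the arrow. C2 has become a stereocentre that still carries the cyclopropyl group, N1 keeps its methyl group, and the methoxy chain remains on C9.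

The step drawn here, read from left to right, is a 1,3-dipolar cycloaddition of a nitrone to an alkyne.

Two conventions apply to all that comes next. Throughout, unless something else is named, barriers are counted from the complex of the two partners and given in electronic energy, in the gas phase, at B3LYP-D3(BJ)/def2-SVP. Likewise, bond orders are Wiberg bond orders in the IAO basis and charges are IAO charges.

The pairs of atoms to watch along the path are C2 with C7 and O8 with C9. Once 4% of the stretch of the path in which the bonds change lies behind, the electronic energy at B3LYP-D3(BJ)/def2-SVP in the gas phase has come to 11.5 kcal/mol above the complex of the two partners; C2-C7 measures 2.65 Å (bond order 0.05), O8-C9 measures 2.50 Å (0.06).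

Where does the transition state lie on the path? The transition state lies at 40% of the stretch of the path in which the bonds change. How high does it stand? The calculation gives a barrier that comes to 19.8 kcal/mol in electronic energy above the complex of the two partners at B3LYP-D3(BJ)/def2-SVP in the gas phase. Beside it stands a barrier that comes to 20.5 kcal/mol in electronic energy above the complex of the two partners at ωB97M-V/def2-TZVP//B3LYP-D3(BJ)/def2-SVP in the gas phase.

How far have the two forming bonds come at this transition state? Early or late is judged here by the bond orders: on average the two forming bonds have come 31% of their way at the transition state (early under 40%, late over 60%), which makes it early; the place on the way, in per cent of the stretch, is a second measure. The path runs in one stage.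

The atoms to look at once more are C2 and C7, then O8 and C9, now on the far side of the transition state. Once 98% of the stretch of the path in which the bonds change lies behind, the electronic energy at B3LYP-D3(BJ)/def2-SVP in the gas phase has come to 25.3 kcal/mol below the complex of the two partners; C2-C7 measures 1.56 Å (bond order 0.96), O8-C9 measures 1.46 Å (0.96). At 98% of that stretch the path is not yet at its end: the energy there lies 12.9 kcal/mol above the minimum at the product end of the path. The step as a whole has a -38.2 kcal/mol reaction energy in electronic energy between the minima at the two ends of the path at B3LYP-D3(BJ)/def2-SVP in the gas phase.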